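Start with the reactant, `C[SiH2:1][CH2:6]/[CH:2]=[CH:9]/Oc1ccccc1`. The silicon atom Si1 carries a methyl group and two hydrogens, and its fourth bond goes to the methylene carbon C6. C6 is bonded to C2, C2 is joined by a double bond to C9, and C9 carries a phenoxy group.

The step as drawn is `C[SiH2:1][CH2:6]/[CH:2]=[CH:9]/Oc1ccccc1>>C[SiH2:1][C@H:9](Oc1ccccc1)[CH:2]=[CH2:6]`. The step drawn here, read from left to right, is a 1,3-silyl shift of an allylsilane.

Si1-C9 forms and Si1-C6 breaks. C6-C2 rises to a double bond and C2-C9 drops to a single bond. The silicon group thus moves from one end of the three-carbon chain to the other, and C9 ends up with four different groups: silicon, the phenoxy oxygen, the vinyl group and a hydrogen. Two matters stay open. How high is the saddle point between these two structures, and how much does that height depend on the way it is counted? And where, in energy, does the step end?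

Before any height can be named, the convention has to stand: barriers are counted from the reactant at its lowest located minimum; unless something else is named they are given in electronic energy, in the gas phase, at ωB97M-V/def2-TZVP//B3LYP-D3(BJ)/def2-SVP. For this step the calculation arrives at a 53.7 kcal/mol barrier in electronic energy above the reactant at its lowest located minimum at ωB97M-V/def2-TZVP//B3LYP-D3(BJ)/def2-SVP in the gas phase.

What happens to that figure when only the level of theory changes, with the structures left as they are? Keeping the structures of the saddle point and of the minima on both sides as B3LYP-D3(BJ)/def2-SVP gave them, the barrier in electronic energy above the reactant at its lowest located minimum in the gas phase is 56.1 kcal/mol at B3LYP-D3(BJ)/def2-SVP, 54.7 kcal/mol at B3LYP-D3(BJ)/def2-TZVP, 56.5 kcal/mol at ωB97X-D/6-311+G(d,p), 57.1 kcal/mol at ωB97X-D/def2-SVP and 53.7 kcal/mol at ωB97M-V/def2-TZVP.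

Three of these levels can also be read against the level that supplied the geometries. Set against B3LYP-D3(BJ)/def2-SVP, B3LYP-D3(BJ)/def2-TZVP//B3LYP-D3(BJ)/def2-SVP lowers the barrier, counted from the reactant at its lowest located minimum, by 1.4 kcal/mol, both in electronic energy in the gas phase. For the second, set against B3LYP-D3(BJ)/def2-SVP, ωB97X-D/6-311+G(d,p)//B3LYP-D3(BJ)/def2-SVP moves the barrier, counted from the reactant at its lowest located minimum, by 0.4 kcal/mol, which counts as about the same, both in electronic energy in the gas phase. For the third, set against B3LYP-D3(BJ)/def2-SVP, ωB97X-D/def2-SVP//B3LYP-D3(BJ)/def2-SVP moves the barrier, counted from the reactant at its lowest located minimum, by 1.0 kcal/mol, which counts as about the same, both in electronic energy in the gas phase.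

Does a continuum around the molecule move the barrier? The first case is a polar nitrile solvent: going from the gas phase to the SMD (solvation model based on density) continuum model of acetonitrile at B3LYP-D3(BJ)/def2-SVP, in electronic energy, moves the barrier, counted from the reactant at its lowest located minimum, by 1.0 kcal/mol, which counts as about the same. For the other solvent there are two models: going from the gas phase to a conductor-like polarizable continuum model of toluene at B3LYP-D3(BJ)/def2-SVP, in electronic energy, moves the barrier, counted from the reactant at its lowest located minimum, by 0.6 kcal/mol, which counts as about the same, and going from the gas phase to the SMD (solvation model based on density) continuum model of toluene at B3LYP-D3(BJ)/def2-SVP, in electronic energy, moves the barrier, counted from the reactant at its lowest located minimum, by 0.2 kcal/mol, which counts as about the same.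

That leaves the end of the path. The step ends with a reaction energy in electronic energy between the minima at the two ends of the path at ωB97M-V/def2-TZVP//B3LYP-D3(BJ)/def2-SVP in the gas phase that comes to 5.9 kcal/mol. The same two minima show a reaction energy in electronic energy between the minima at the two ends of the path at B3LYP-D3(BJ)/def2-SVP in the gas phase that comes to 6.3 kcal/mol.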